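Look at the reaction as drawn, `C[C:3]1(C)[CH:8]=[C:6](C2OCCO2)[CH:9]=[CH:7][S:5]1>>C[C:3](C)=[CH:8]/[C:6](C1OCCO1)=[CH:9]\[CH:7]=[S:5]`, and start with the groups around the reacting atoms. C3 carries two methyl groups and is bonded to S5, while C6 carries a cyclic acetal, a five-membered ring with two oxygens, attached through the carbon between those oxygens. As drawn, from left to right, this step is a six-electron ring opening of a 2H-thiopyran, in which the bond from sulfur to the saturated ring carbon breaks, to an open-chain thiocarbonyl compound with a cis middle double bond.

What do you have on the left? A six-membered ring of S5, C3, C8, C6, C9 and C7, with C8-C6 and C9-C7 drawn as its double bonds, and one hydrogen each on C8, C9 and C7. And on the right? An open chain running from S5 through C7, C9, C6 and C8 to C3, with sulfur at one end and the two methyl groups at the other.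

Which bonds change? S5-C3 breaks, and every pair of atoms bonded on the right is already bonded on the left. What is new on the right is three double bonds. S5-C7 rises to a double bond, at the hydrogen-bearing C7. C3-C8 rises to a double bond, and C6-C9 rises to a double bond, with the acetal at C6. C8-C6 drops to a single bond, and C9-C7 drops to a single bond.

By reaction energy is meant the difference between the reactant and the product, each at its lowest located minimum; electronic energies in the gas phase are used throughout; both levels are run on one set of geometries, from B3LYP-D3(BJ)/def2-SVP.

This step's reaction energy is 14.7 kcal/mol at B3LYP-D3(BJ)/def2-SVP and 19.1 kcal/mol at ωB97M-V/def2-TZVP; the shift is +4.4 kcal/mol.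

Over 290 counted steps of this class, the same change of level shifts the reaction energy by +5.6 kcal/mol in the median, by +3.8 kcal/mol to +7.0 kcal/mol in eight of ten; this step is among those counted and lies inside that span.

Given a further step of the class, the class's rule gives that step's reaction energy at ωB97M-V/def2-TZVP as the one at B3LYP-D3(BJ)/def2-SVP plus 5.6 kcal/mol, allowing 1.8 kcal/mol, as far as that span reaches from the median; the margin is on the shift between the two levels alone, not on how accurate either level is.

For this step the rule yields 14.7 kcal/mol plus 5.6 kcal/mol, that is 20.3 kcal/mol; at ωB97M-V/def2-TZVP the calculation gives 19.1 kcal/mol; the difference, 1.2 kcal/mol, is inside the margin.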